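`C/[CH:8]=[CH:1]/[CH:3]=[CH:7]/C.CC[C:5](C)=[S:4]`

Methyl groups end the diene on both sides, one on C8 and one on C7, and each of these two carbons also bears a hydrogen. The inner carbons C1 and C3 bear a hydrogen each, and both double bonds are drawn trans. The thiocarbonyl carbon C5 bears a methyl group and an ethyl group, and S4 has C5 as its sole neighbour. Drawn in full, the step is `C/[CH:8]=[CH:1]/[CH:3]=[CH:7]/C.CC[C:5](C)=[S:4]>>CC[C@:5]1(C)[C@@H:8](C)[CH:1]=[CH:3][C@@H:7](C)[S:4]1`.

As drawn, from left to right, this step is a hetero-Diels-Alder reaction of a diene with a thiocarbonyl compound.

Which bonds change between the labelled atoms? C8-C5 forms between one end of the diene and the thiocarbonyl carbon, and C7-S4 forms between the other end and sulfur. C5-S4 drops to a single bond. C8-C1 and C3-C7 each drop to a single bond, and C1-C3 rises to a double bond.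

What is new in the product? It has a six-membered ring of five carbons and S4, with its double bond between C1 and C3. C5 now bears methyl, ethyl, C8 and S4, and S4 bears C5 and C7. C5, C8 and C7 are stereocentres, with their configurations fixed in the drawing.

What shape do the reacting atoms take at the saddle point? They form a ring of six atoms, and with the ethyl group as reference this saddle point is exo.

B3LYP-D3(BJ)/def2-SVP for energies, geometries and harmonic frequencies alike, ideal gases at 298.15 K and 1 atm each; in this class two molecules meet at the saddle point, and barriers count from the separated molecules. Zero-point energy, thermal enthalpy and entropy all change on the way up; the first two changes, and minus the temperature times the third, make the electronic barrier a free energy of activation. This step shows 7.5 kcal/mol as electronic barrier and 22.9 kcal/mol in free energy, hence a correction of +15.4 kcal/mol. Two molecules become one unit at the saddle point, so free motion turns into vibration: the entropy term alone comes to +14.5 kcal/mol. Four in five corrections among 148 counted steps of this class fall between +13.8 kcal/mol and +15.8 kcal/mol; the median is +14.7 kcal/mol; the step told here lies inside that range. Add 14.7 kcal/mol to a further step's electronic barrier to estimate its barrier in free energy; of the class's counted steps at least four in five lay within the margin, 1.1 kcal/mol. The rule's answer for this step is 22.2 kcal/mol, the calculated barrier 22.9 kcal/mol; they part by 0.7 kcal/mol: inside the margin.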